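Student: How close can somebody come to the transition state of this cycloaddition with nothing but the drawn structures?

Begin with what the forecaster could see, and what not. It had the two molecules, the product, the bonds that change, and the level and medium that would be used. It had no energy, no length and no bond order from the calculation. For the names, partner A is `COC(=O)[C:9](C#N)=[N+:5]=[N-:7]`, which bears N5, N7 and C9, and partner B is `[CH:3]#[C:6]C1CC1`, which bears C3 and C6. As drawn, C9 bears a methyl ester group and a cyano group and is joined through N5 to the terminal N7. C6 bears the cyclopropyl ring, and C3 bears only a hydrogen. The product `COC(=O)[C@:9]1(C#N)[N:5]=[N:7][CH:3]=[C:6]1C1CC1` is a ring of five atoms. In it C9-C6 forms and N7-C3 forms.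

Now the reasoning. The forecaster reasoned that the ester and cyano groups leave C9 a muted nucleophile, so that an empty orbital weighted toward N7 would do the work. It thought that the cyclopropyl group should push electron density into the triple bond, and that C3 would be the carbon that hands density on. From this it expected the contact at N7 to be the tighter of the two, and the contact at the fully substituted C9 should then stay the longer one. For the barrier, the forecaster argued that the orbitals of the two molecules should pair well, which should help. It also expected a cost from the groups on C9 and C6 and from bending the alkyne. Weighing these, the forecaster judged that the climb would be of middling height. Finally, it reasoned that closing two sigma bonds should release much energy and that the new bonds would still be long at the saddle point, so the transition state should come early.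

Then the calculation, beginning with geometry. The reacting atoms close a ring of five atoms at the saddle point, and the path has a single stage. The optimised structure has C9-C6 measuring 2.34 Å at the transition state. On this distance, the forecast of 2.45 Å for C9-C6 is 0.11 Å longer than the calculated value and counts as a hit. The other contact in the same structure is N7-C3 measuring 2.07 Å. The forecast of 2.22 Å for N7-C3 is 0.15 Å longer than the calculated value and counts as a hit. For scale, the finished ring has C9-C6 measuring 1.51 Å at the product end of the path and N7-C3 measuring 1.42 Å.

How far have the bonds come at that point? A word on definitions is needed: charges are IAO charges and bond orders are Wiberg bond orders in the IAO basis, at B3LYP-D3(BJ)/def2-SVP. By that count, C9-C6 stands at 26% of its change in bond order at the transition state, and N7-C3 stands at 34% of its change in bond order. The average is also available: on average the two forming bonds stand at 30% of their change in bond order. As to where the saddle point lies along the path, the blind forecast that the transition state would be early holds: the transition state is early.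

The orbital energies can be set beside this: the gap from the HOMO of partner A to the LUMO of partner B at B3LYP-D3(BJ)/def2-SVP, 8.3 eV, is larger than the gap from the HOMO of partner B to the LUMO of partner A at B3LYP-D3(BJ)/def2-SVP, 3.9 eV. The charge moved between the molecules is given too: partner B has given up 0.06 e of charge at the transition state.

That leaves the energies, which need a convention: what follows is electronic energy at ωB97M-V/def2-TZVP on geometries from B3LYP-D3(BJ)/def2-SVP in the gas phase wherever nothing else is named, with each barrier counted from the separated molecules. Across the whole reaction the calculation finds a -43.3 kcal/mol reaction energy in electronic energy between the separate, relaxed molecules of the two sides at ωB97M-V/def2-TZVP//B3LYP-D3(BJ)/def2-SVP in the gas phase. At the level of the geometry itself the saddle point stands as a 15.0 kcal/mol barrier in electronic energy above the separated molecules at B3LYP-D3(BJ)/def2-SVP in the gas phase. With the reference functional it comes out as a 20.7 kcal/mol barrier in electronic energy above the separated molecules at ωB97M-V/def2-TZVP//B3LYP-D3(BJ)/def2-SVP in the gas phase. For the height of the climb, the blind forecast of 14.5 kcal/mol for the barrier in electronic energy above the separated molecules at ωB97M-V/def2-TZVP//B3LYP-D3(BJ)/def2-SVP in the gas phase lies 6.2 kcal/mol under the calculated value.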